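Two bonds to make in `Br[C:3]#[N+:8][O-:7].CO/[CH:1]=[CH:9]\C>>CO[C@@H:1]1[C:3](Br)=[N:8][O:7][C@@H:9]1C`: C3-C1 and O7-C9. No bond has to break outright. C1-C9 drops to a single bond. C3-N8 is drawn triple on the left and double on the right. O7-N8 is drawn single on both sides. The left side has a formal plus on N8 and a formal minus on O7; the right side has no formal charges at all.

Now the partners, atom by atom. One is a bromonitrile oxide: the chain C3, N8, O7, with bromine on C3. C3 and O7 are the two ends of that chain, and those ends are the atoms that take on new partners. The other is an alkene with its double bond between C1 and C9, a methoxy group on C1, a methyl group on C9, and those two groups drawn cis. Pairing as drawn: C3 goes to C1, the carbon with the methoxy group, and O7 goes to C9, the carbon with the methyl group.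

Now walk round the product: C1, C3, N8, O7, C9 and back to C1, a ring of five atoms. Bromine stays on C3, methoxy on C1, methyl on C9. C1 and C9 are stereocentres as drawn. Both new bonds belong to the same step. At the saddle point the reacting atoms form a ring of five atoms, C3, N8, O7, C9 and C1. How high is that saddle point?

No structure was relaxed in a solvent: each number there rests on single points at the gas-phase geometries and is set against the gas phase; energies are electronic, at B3LYP-D3(BJ)/def2-SVP, the barrier counted from the complex of the two partners; 0.5 kcal/mol or less counts as about the same. The calculation gives this step a barrier of 13.1 kcal/mol in the gas phase. The conductor-like model raises the barrier by 1.2 kcal/mol in acetonitrile and raises it by 0.7 kcal/mol in toluene. The methyl group on C9 stands next to the new bond O7-C9. SMD raises the barrier by 0.4 kcal/mol in acetonitrile and raises it by 0.4 kcal/mol in toluene: both count as about the same as in the gas phase. The bromine on C3 and the methoxy group on C1 flank the new bond C3-C1. Between the conductor-like model and SMD the barrier differs most for acetonitrile: by 0.8 kcal/mol, SMD's being the lower. The charges are IAO charges. The labelled atoms are C3, N8 and O7 of the chain and C1 and C9 of the alkene, and at them C3-C1 and O7-C9 form, C1-C9 drops to a single bond, C3-N8 is drawn triple in the reactant and double in the product, and O7-N8 is drawn single in both. At the transition state the labelled atoms bear 0.23 e less charge, signs aside, than at the reactant end of the path. Of every 100 steps computed alike whose labelled atoms bear over 0.10 e less charge, signs aside, at the transition state, acetonitrile in the conductor-like model lowers the barrier in 31, leaves it about the same in 36 and raises it in 33: this step is one of the 33 with the higher barrier; in SMD acetonitrile leaves this step's barrier about the same.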